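I start with what is drawn: `CC(C)(C)[N+:2](=[CH2:9])[O-:4].O=C[CH:1]=[CH2:5]>>CC(C)(C)[N:2]1[CH2:9][CH2:5][C@H:1](C=O)[O:4]1`.

The left partner is `[CH2:9]=[N+:2]([O-:4])C(C)(C)C`. I go through it atom by atom. N2 carries a tert-butyl group and a formal positive charge. O4 is bonded to N2 and has a formal negative charge. C9 is a methylene end, double-bonded to N2. So C9, N2 and O4 form a chain of three atoms, with N2 in the middle.

The right partner is `[CH2:5]=[CH:1]C=O`. Its alkene has two carbons. C5 is the methylene end. C1 carries the formyl group, and that group keeps its bonds as drawn.

The step drawn here, read from left to right, is a 1,3-dipolar cycloaddition of a nitrone to an alkene.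

Now I read the product, `CC(C)(C)[N:2]1[CH2:9][CH2:5][C@H:1](C=O)[O:4]1`. It holds a five-membered ring. I walk round it: N2, C9, C5, C1, O4, and back to N2. The left partner brings three ring atoms and the right partner brings two. The tert-butyl group stays on N2. The formyl group stays on C1, which is a stereocentre as drawn.

Two bonds form. C9-C5 joins the two methylene ends. O4-C1 joins the oxygen to the carbon with the formyl group. C9-N2 drops to a single bond. C5-C1 drops to a single bond.

That is all I can read from the drawing. Now I need the calculation. The level is B3LYP-D3(BJ)/def2-SVP in the gas phase, the energies are given in electronic energy and a barrier is counted from the complex of the two partners, unless something else is named. By bond order is meant the Wiberg bond order in the IAO basis, by charge the IAO charge.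

I check the pair C9-C5 and O4-C1 now. The point at 3% of the stretch of the path in which the bonds change has an electronic energy at B3LYP-D3(BJ)/def2-SVP in the gas phase of 1.9 kcal/mol above the complex of the two partners, with 2.58 Å for C9-C5 (bond order 0.11), 2.60 Å for O4-C1 (0.06).

Where does the transition state lie? The transition state lies at 36% of the stretch of the path in which the bonds change. Judged by how far the bond changes have come at the transition state, 34% on average (under 40% early, over 60% late), the transition state is early; the per cent of the stretch says where it lies on the way, which is another measure.

How high is that transition state? The step has a barrier that comes to 7.1 kcal/mol above the complex of the two partners, in electronic energy at B3LYP-D3(BJ)/def2-SVP in the gas phase. Beside it stands a barrier that comes to 11.7 kcal/mol above the complex of the two partners, in electronic energy at ωB97M-V/def2-TZVP//B3LYP-D3(BJ)/def2-SVP in the gas phase.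

Do C9-C5 and O4-C1 change together or one after the other? Along the path O4-C1 lags behind C9-C5. C9-C5 is half changed at 37% of the stretch of the path in which the bonds change, and O4-C1 is half changed at 71% of that stretch.

I return to C9-C5 and O4-C1. The point at 49% of the stretch of the path in which the bonds change has an electronic energy at B3LYP-D3(BJ)/def2-SVP in the gas phase of 3.9 kcal/mol above the complex of the two partners, with 1.75 Å for C9-C5 (bond order 0.75), 2.33 Å for O4-C1 (0.29).

From the point at 49% of that stretch the energy has 20.9 kcal/mol yet to fall to the minimum at the product end of the path. The step has a -17.0 kcal/mol reaction energy between the minima at the two ends of the path, in electronic energy at B3LYP-D3(BJ)/def2-SVP in the gas phase.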